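`O=C1CC[N+:4](=[CH2:5])[N-:8]1.CC(=O)N(C)[CH:6]=[CH2:2]>>CC(=O)N(C)[C@H:6]1[N:8]2C(=O)CC[N:4]2[CH2:5][CH2:2]1`

`O=C1CC[N+:4](=[CH2:5])[N-:8]1.CN(C)C(=O)[CH:6]=[CH2:2]>>CN(C)C(=O)[C@H:6]1[N:8]2C(=O)CC[N:4]2[CH2:5][CH2:2]1`

The pair shown is made of two reactions of a single class: each time, from left to right as drawn, a 1,3-dipolar cycloaddition of an azomethine imine to an alkene.

One group on C6 separates the two structures: the acetyl(methyl)amino member carries an acetyl(methyl)amino group there, bonded to C6 through its nitrogen, and the dimethylcarbamoyl member carries a dimethylcarbamoyl group, bonded to C6 through its carbonyl carbon. The left-hand side of each member consists of two separate molecules. One is the azomethine imine, a five-membered ring with its two nitrogen atoms adjacent, formally positive at N4 and negative at N8, and with the methylene carbon C5 doubly bonded to N4 outside the ring. The other is the alkene, whose double bond joins the terminal carbon C2 to C6. The right-hand side of each member is one neutral molecule, in which two five-membered rings share a nitrogen-nitrogen bond. For both members, C5-C2 and N8-C6 form, and the new ring holds C6, N8, N4, C5 and C2. No bond is gone outright: C5-N4 drops to a single bond, C2-C6 drops to a single bond, and the formal charges on N4 and N8 are gone. The changed group stands directly on C6, an atom whose bonds change, on both sides. It is thus one atom away from C2 on the left-hand side, and one atom away from both C2 and N8 on the right-hand side.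

Two reaction energies within 1.0 kcal/mol of each other are too close to call; otherwise the more negative one is named as the lower; only the level changes; the reaction energies stay electronic and in the gas phase; for both members the reaction energy is taken between the separate, relaxed molecules of the two sides, right-hand side less left-hand side; the same structures, those optimised at B3LYP-D3(BJ)/def2-SVP, are used at both levels.

For the reaction energy at B3LYP/def2-SVP the calculation returns -31.4 kcal/mol for the acetyl(methyl)amino member and -36.8 kcal/mol for the dimethylcarbamoyl member, so that the dimethylcarbamoyl member lies 5.4 kcal/mol lower.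

At B3LYP-D3(BJ)/def2-SVP, -41.3 kcal/mol is computed as the reaction energy of the acetyl(methyl)amino member, -46.0 kcal/mol as that of the dimethylcarbamoyl member; the dimethylcarbamoyl member's reaction energy is the lower of the two, by 4.7 kcal/mol.

Subtracting the acetyl(methyl)amino member's reaction energy from the dimethylcarbamoyl member's gives the energy of a formal exchange: the dimethylcarbamoyl member's reaction forwards, the acetyl(methyl)amino member's backwards.

The step from B3LYP/def2-SVP to B3LYP-D3(BJ)/def2-SVP changes the reaction energy of the acetyl(methyl)amino member by -9.9 kcal/mol and that of the dimethylcarbamoyl member by -9.2 kcal/mol; the difference reads -5.4 kcal/mol at B3LYP/def2-SVP and -4.7 kcal/mol at B3LYP-D3(BJ)/def2-SVP and so changes by 0.7 kcal/mol.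

Within the class (288 counted pairs from 303 reactions), the median shift of a reaction energy is 8.4 kcal/mol in size, the median change of a difference 0.7 kcal/mol; eight in ten differences change by 1.4 kcal/mol or less; 199 pairs can be ranked at B3LYP/def2-SVP, and at B3LYP-D3(BJ)/def2-SVP the ranking is unchanged in 174, reversed in 2 and lost, as too close, in 23; this pair is one of the pairs counted for the class.

On a further pair from this class, the difference at B3LYP/def2-SVP serves as the estimate at B3LYP-D3(BJ)/def2-SVP, to within 1.4 kcal/mol eight times out of ten; the ranking is kept in 174 of 199 ranked pairs; one reaction energy alone shifts by 8.4 kcal/mol in the median, at least double the 0.7 kcal/mol of a difference; the 1.4 kcal/mol reflects how the differences scatter, not how accurate either level is.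

The rule, applied to this pair, misses by 0.7 kcal/mol, within the 1.4 kcal/mol allowed; the ranking is the same both times: the dimethylcarbamoyl member lies lower at B3LYP/def2-SVP and at B3LYP-D3(BJ)/def2-SVP.

How often such an estimate holds was counted on some computed cases of the class; for further cases it may hold less often.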